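Start with the bonds to be made and broken, and read them off the reaction as drawn: `COC(=O)[CH:3]=[N+:1]=[N-:2].CCS(=O)(=O)[C:7]#[N:5]>>CCS(=O)(=O)[C:7]1=[N:5][N:2]=[N:1][C@@H:3]1C(=O)OC`. Two bonds form, C3-C7 and N2-N5. Does any bond break outright? Look at the drawing and you find none. C3-N1 drops to a single bond, and C7-N5 goes from a triple bond to a double bond. What does that build? A ring of five atoms, running C3, N1, N2, N5, C7, with the ester group on C3 and the ethylsulfonyl group on C7. As drawn, from left to right, this step is a 1,3-dipolar cycloaddition of a diazo compound to a nitrile.

Now for the word barrier. How high is it for this step? From which point do you start counting, and with which method? One saddle point can carry several correct numbers. Keep these questions apart as we go.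

We need a convention before any energy: the level is ωB97M-V/def2-TZVP//B3LYP-D3(BJ)/def2-SVP in the gas phase and the energies are given in electronic energy, unless something else is named; a barrier is counted from the separated molecules. On that convention the step has a barrier in electronic energy above the separated molecules at ωB97M-V/def2-TZVP//B3LYP-D3(BJ)/def2-SVP in the gas phase that comes to 12.0 kcal/mol.

Where else can you begin the count? The two molecules can meet in a complex, and that minimum at the reactant end of the path is a starting point of its own. The same saddle point then carries a barrier in electronic energy above the complex of the two partners at ωB97M-V/def2-TZVP//B3LYP-D3(BJ)/def2-SVP in the gas phase that comes to 16.6 kcal/mol.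

Now take the method that produced the geometries. That method gives a barrier in electronic energy above the separated molecules at B3LYP-D3(BJ)/def2-SVP in the gas phase that comes to 3.6 kcal/mol. How far apart do the two zeros lie there? Counted from the complex of the two partners the barrier in electronic energy at B3LYP-D3(BJ)/def2-SVP in the gas phase is 8.5 kcal/mol higher than counted from the separated molecules. Keep basis-set superposition in mind: with a double-zeta basis, partners that sit close use each other's basis functions, so the complex and the saddle point both come out a few kcal/mol too low relative to the separated molecules.

Next, hold the structures still and swap the method. What does each one give? Keeping the structures of the saddle point and of the minima on both sides as B3LYP-D3(BJ)/def2-SVP gave them, the barrier in electronic energy above the separated molecules in the gas phase is 3.6 kcal/mol at B3LYP-D3(BJ)/def2-SVP, 8.3 kcal/mol at M06-2X/6-311+G(d,p), 7.4 kcal/mol at M06-2X/6-31G(d), 7.7 kcal/mol at ωB97X-D/def2-SVP and 12.0 kcal/mol at ωB97M-V/def2-TZVP. You can also read each shift against the method of the geometries, one at a time. Take the first case, where in electronic energy in the gas phase, the change from B3LYP-D3(BJ)/def2-SVP to M06-2X/6-31G(d)//B3LYP-D3(BJ)/def2-SVP raises the barrier, counted from the separated molecules, by 3.8 kcal/mol. In the second case, in electronic energy in the gas phase, the change from B3LYP-D3(BJ)/def2-SVP to M06-2X/6-311+G(d,p)//B3LYP-D3(BJ)/def2-SVP raises the barrier, counted from the separated molecules, by 4.7 kcal/mol. In the third case, in electronic energy in the gas phase, the change from B3LYP-D3(BJ)/def2-SVP to ωB97X-D/def2-SVP//B3LYP-D3(BJ)/def2-SVP raises the barrier, counted from the separated molecules, by 4.1 kcal/mol.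

Where does the step lead? The step gives a reaction energy of -5.5 kcal/mol in electronic energy between the minima at the two ends of the path at B3LYP-D3(BJ)/def2-SVP in the gas phase. The step shows a reaction energy of -8.9 kcal/mol in electronic energy between the minima at the two ends of the path at ωB97M-V/def2-TZVP//B3LYP-D3(BJ)/def2-SVP in the gas phase.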